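A: The forecaster saw the two structures, the bonds that change, and the method. It saw no number. The reactant is `CC1(C)COC=N1`, a ring of five atoms, and the product is the open chain `[CH-]=[O+]/C=N\C(C)C`.

B: Which bonds have to move?

A: With labels the step is `C[C:1]1(C)N=C[O:6][CH2:8]1>>C[CH:1](C)/N=C\[O+:6]=[CH-:8]`. C1 carries the two methyl groups and the nitrogen. C8 is the ring methylene next to O6. C1-C8 breaks, which opens the ring. C8-H8 breaks and C1-H8 forms, so the hydrogen crosses the very bond that is being cut. C1, C8 and H8 make a ring of three atoms at the transition state.

B: What did the forecaster make of the product?

A: The forecaster reasoned that C8 would be left as a carbene-like carbon with only the lone pairs of O6 to steady it. It thought that no cationic centre was there to pull the hydrogen across. The forecaster argued that cutting a sigma bond and moving a hydrogen in one motion should cost a great deal, so a very high barrier was expected.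

B: And the geometry?

A: The forecaster reasoned that a product lying so high should shape the transition state in its own image. It expected H8 to bridge the two carbons with a bias toward C1. The new bond to C1 should then be the tighter of the two contacts to hydrogen, and the old bond to C8 should be stretched.

B: What does the calculation give for the saddle point?

A: It gives lengths of 1.20 Å for C1-H8 and 1.53 Å for C8-H8 and 2.49 Å for C1-C8 at the transition state. For reference, the ring starts with C1-C8 at 1.56 Å at the reactant end of the path and C8-H8 at 1.10 Å.

B: Any word on bond orders?

A: On conventions, the charges are IAO charges and the bond orders are of Wiberg's kind, in the IAO basis, at B3LYP-D3(BJ)/def2-SVP. The calculation then finds that on average the three forming and breaking bonds stand at 74% of their change in bond order at the transition state. It also assigns a bond order of 1.20 for C8-O6, and along the path the bonds change in one stage.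

B: Now the energy. How is it counted?

A: Here energies are given in electronic energy at ωB97M-V/def2-TZVP//B3LYP-D3(BJ)/def2-SVP in the gas phase, unless something else is named, and a barrier is counted from the minimum at the reactant end of the path. The calculation gives a barrier of 88.5 kcal/mol in electronic energy above the minimum at the reactant end of the path at ωB97M-V/def2-TZVP//B3LYP-D3(BJ)/def2-SVP in the gas phase. The open chain comes with a reaction energy of 81.8 kcal/mol in electronic energy between the minima at the two ends of the path at ωB97M-V/def2-TZVP//B3LYP-D3(BJ)/def2-SVP in the gas phase.

B: Then go through the guesses one at a time. The height?

A: On the height, the blind forecast of 88.0 kcal/mol for the barrier in electronic energy above the minimum at the reactant end of the path at ωB97M-V/def2-TZVP//B3LYP-D3(BJ)/def2-SVP in the gas phase came out 0.5 kcal/mol too low, which counts as a hit.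

B: The place of the saddle point on the path?

A: On that, the blind forecast that the transition state would be late holds: this is a late transition state.

B: The new bond to hydrogen?

A: There the blind forecast of 1.32 Å for C1-H8 at the transition state came out 0.12 Å too long, which counts as a hit.

B: And the old one?

A: For that bond, the forecast of 1.48 Å for C8-H8 came out 0.05 Å too short, which counts as a hit.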